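`[CH:2]#[N+:6][CH2-:5].COc1cccc([C:8]#[CH:3])c1>>COc1cccc([C:8]2=[CH:3][CH:2]=[N:6][CH2:5]2)c1`

`[CH:2]#[N+:6][CH2-:5].c1cc([C:8]#[CH:3])ccn1>>c1cc([C:8]2=[CH:3][CH:2]=[N:6][CH2:5]2)ccn1`

Read from left to right, both reactions drawn here are of one class: each is a 1,3-dipolar cycloaddition of a nitrile ylide to an alkyne.

The single change between the two structures is the ring on C8. In the 3-methoxyphenyl member, C8 carries a benzene ring with a methoxy group meta to C8; in the 4-pyridyl member, C8 carries a pyridine ring, bonded through the carbon para to the ring nitrogen. This group sits directly on a reacting atom. The nitrile ylide is the same in both members: a chain of three atoms in which C2, bearing one hydrogen, is triple-bonded to the positively charged N6, and N6 is bonded to C5, a methylene carbon with the negative charge. The other molecule is a terminal alkyne, with C3 bearing the hydrogen and C8 bearing the ring. Two new bonds form, the same in both members: C2-C3 joins the ylide's carbon to the terminal alkyne carbon, and C5-C8 joins the methylene carbon to the ring-bearing alkyne carbon. No bond breaks. C3-C8, triple in the alkyne, is drawn double in the product, and the ylide's carbon-nitrogen triple bond is drawn double as well. Each product is a neutral five-membered ring of C8, C3, C2, N6 and C5, with the changed group on C8.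

No structure is optimised anew for either level: the geometries are those of B3LYP-D3(BJ)/def2-SVP; a gap is called only where it is larger than 1.0 kcal/mol; either member's barrier starts from the separated molecules; all barriers here are electronic energies in the gas phase.

At M06-2X/def2-TZVP the calculation gives 9.1 kcal/mol for the 3-methoxyphenyl member and 7.2 kcal/mol for the 4-pyridyl member, a gap of 1.9 kcal/mol with the 4-pyridyl member as the lower.

The 3-methoxyphenyl member's barrier stands at 8.8 kcal/mol and the 4-pyridyl member's at 7.2 kcal/mol at ωB97M-V/def2-TZVP; the gap is 1.6 kcal/mol, and the lower barrier is the 4-pyridyl member's.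

The change from M06-2X/def2-TZVP to ωB97M-V/def2-TZVP moves the 3-methoxyphenyl member's barrier by -0.3 kcal/mol and the 4-pyridyl member's by 0.0 kcal/mol; taken as the 4-pyridyl member's barrier less the 3-methoxyphenyl member's, the gap is -1.9 kcal/mol at M06-2X/def2-TZVP and -1.6 kcal/mol at ωB97M-V/def2-TZVP, a move of 0.3 kcal/mol.

For the 173 pairs counted in this class, which 185 reactions make up, the median size of a barrier's move is 0.4 kcal/mol, that of a gap's move 0.2 kcal/mol; 0.3 kcal/mol or less holds for eight of ten gaps; of the 101 pairs whose gap is called at M06-2X/def2-TZVP, the order is kept at ωB97M-V/def2-TZVP by 97, turned round by none and too close to call for 4; this pair is one of those counted.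

Where a further pair of the class comes in, the gap at M06-2X/def2-TZVP stands for the gap at ωB97M-V/def2-TZVP, give or take 0.3 kcal/mol in eight cases of ten; the barriers themselves move at least twice as far: 0.4 kcal/mol in the median against 0.2 kcal/mol; how true either level is lies outside these numbers.

For this pair the gap's move is 0.3 kcal/mol: within the 0.3 kcal/mol of eight in ten; the order of the two holds, with the 4-pyridyl member the lower at M06-2X/def2-TZVP as at ωB97M-V/def2-TZVP.

How often such an estimate holds was counted on some computed cases of the class; for further cases it may hold less often.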